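Which bonds have to be made and which broken in `C/[CH:10]=[CH:1]\OC(F)(F)F.N#Cc1cccc([C:6](=[O:2])[O:4][OH:7])c1>>C[C@@H:10]1[C@H:1](OC(F)(F)F)[O:7]1.N#Cc1cccc([C:6]([OH:2])=[O:4])c1`?

The step drawn here, read from left to right, is an epoxidation of an alkene by a peracid (the Prilezhaev reaction).

Three bonds form: C10-O7, C1-O7 and H7-O2. Two bonds break: O7-H7 and O7-O4.

What are the two molecules on the left? `C/[CH:10]=[CH:1]\OC(F)(F)F` is an alkene with its double bond between C10 and C1. C10 carries a methyl group and one hydrogen. C1 carries one hydrogen and a trifluoromethoxy group, attached through its oxygen, and as drawn the methyl and trifluoromethoxy groups stand on the same side of the double bond. `N#Cc1cccc([C:6](=[O:2])[O:4][OH:7])c1` is the peracid. C6 is attached to a benzene ring, double-bonded to O2 and single-bonded to O4; O4 is joined to O7, and O7 bears H7. A cyano group stands meta to C6 on the ring.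

What stands on the right? `C[C@H]1O[C@H]1OC(F)(F)F` is an epoxide, a three-membered ring of two carbons and one oxygen. `N#Cc1cccc(C(=O)O)c1` is the carboxylic acid of the peracid.

What changes at the reacting atoms? O7 passes from O4 to the alkene carbons and ends up bound to both C10 and C1. C10-C1 drops to a single bond. H7 passes from O7 to O2. At C6, O4-C6 rises to a double bond and C6-O2 drops to a single bond. O2 is the hydroxyl oxygen of the acid, and O4 is its carbonyl oxygen.

What do the new ring carbons become? C10 and C1 are both stereocentres as drawn.

The two levels differ in how the energy is computed, not in the structures: the geometries are those of B3LYP-D3(BJ)/def2-SVP; electronic energies in the gas phase are used throughout; each reaction energy is taken between the separate, relaxed molecules of the two sides. This step's reaction energy reads -52.6 kcal/mol at B3LYP-D3(BJ)/def2-SVP and -49.7 kcal/mol at B3LYP-D3(BJ)/def2-TZVP, a shift of +2.9 kcal/mol. In this class, with 503 steps counted, shifts run from +2.3 kcal/mol to +3.4 kcal/mol in eight cases of ten, with a median of +2.8 kcal/mol; this step, one of those counted, lies inside that span. On a further step of the class, the reaction energy at B3LYP-D3(BJ)/def2-TZVP is estimated as the one at B3LYP-D3(BJ)/def2-SVP plus 2.8 kcal/mol, usually to within 0.6 kcal/mol, that span's farthest reach from its median; what the margin covers is the shift's spread among the counted steps, not the error of either level. This step by the rule: -52.6 kcal/mol plus 2.8 kcal/mol comes to -49.8 kcal/mol; at B3LYP-D3(BJ)/def2-TZVP the calculation gives -49.7 kcal/mol; the two values lie 0.1 kcal/mol apart, inside the margin.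

How often such an estimate holds was counted on some computed cases of the class; for further cases it may hold less often.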